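`[H]/[N:1]=[N:6]\OC.[H]/[N:9]=[N:4]/[CH3:2]`

To the forecaster the two drawn molecules looked like the halves of an ene reaction of the aza type. The forecaster pictured the methyl-bearing diazene as the ene component, and it reasoned that the methoxy-bearing diazene would serve as the enophile. One closed cycle of reacting atoms was expected, passed in one event over one saddle point. The forecaster argued that the methoxy group would push electron density toward N1, so that N1 should take up the hydrogen while N6 should bind N9. The forecaster judged azo groups to be good enophiles, and it expected a clearly exothermic step. That was thought to bring the barrier below the one of an all-carbon ene reaction, although a carbon-hydrogen bond would still have to be broken inside a constrained ring. On the geometry, the forecaster assumed that the hydrogen transfer would run ahead of the bond between the heavy atoms. The hydrogen was expected roughly midway between its donor and its acceptor, and the new nitrogen-nitrogen contact was expected to be stretched well beyond a single bond. The forecaster concluded that the transition state should be central.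

The names come next: partner A is `[H]/[N:9]=[N:4]/[CH3:2]`, which bears C2, H2, N4 and N9, and partner B is `[H]/[N:1]=[N:6]\OC`, which bears N1 and N6. As drawn, the reaction is `[H]/[N:1]=[N:6]\OC.[H]/[N:9]=[N:4]/[CH3:2]>>CO[N:6]([NH2:1])[NH:9][N:4]=[CH2:2]`. Two bonds form, N1-H2 and N6-N9, and C2-H2 breaks. At the saddle point the reacting atoms form a ring of six atoms, and the optimised structure carries a single imaginary frequency of 509i cm-1. Within that mode, C2-H2 makes up 77% of the stretching of the three forming and breaking bonds in the imaginary mode.

The hydrogen is the natural place to begin. The optimised saddle point has an N1-H2 distance of 1.11 Å at the transition state, beside a C2-H2 distance of 1.65 Å. The forecast of 1.35 Å for N1-H2 came out 0.24 Å too long. Between the two heavy atoms the calculation finds an N6-N9 distance of 2.37 Å, to be set against an N6-N9 distance of 1.40 Å at the product end of the path. For this second contact, the blind forecast of 2.05 Å for N6-N9 at the transition state came out 0.32 Å too short.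

How far each bond has come can be read from bond orders; the bond orders are of Wiberg's kind, in the IAO basis, at B3LYP-D3(BJ)/def2-SVP. By this count N1-H2 has covered 74% of the way to its product bond order at the transition state, and C2-H2 has covered 78% of the way to its product bond order. For the nitrogen-nitrogen bond, N6-N9 has covered 25% of the way to its product bond order. In the sequence of events, along the path N6-N9 lags behind N1-H2. Over the whole set, on average the three forming and breaking bonds stand at 59% of their change in bond order at the transition state. On the position of the saddle point, the blind forecast that the transition state would be central holds: this is a central transition state.

The energies remain, and their convention is stated once: what follows is electronic energy at ωB97M-V/def2-TZVP on geometries from B3LYP-D3(BJ)/def2-SVP in the gas phase wherever nothing else is named, with each barrier counted from the separated molecules. A division of the climb between the two molecules is available at the level of the geometry, where the electronic distortion energy of partner B at B3LYP-D3(BJ)/def2-SVP in the gas phase, 6.1 kcal/mol, is smaller than that of partner A, 58.9 kcal/mol. Against these costs stands an electronic interaction energy of -32.4 kcal/mol between the two distorted partners at the transition state at B3LYP-D3(BJ)/def2-SVP in the gas phase. At that same level the result is a barrier of 32.7 kcal/mol in electronic energy above the separated molecules at B3LYP-D3(BJ)/def2-SVP in the gas phase. The single-point energy on the same geometry yields a barrier of 46.0 kcal/mol in electronic energy above the separated molecules at ωB97M-V/def2-TZVP//B3LYP-D3(BJ)/def2-SVP in the gas phase. As to the height, the blind forecast of 24.0 kcal/mol for the barrier in electronic energy above the separated molecules at ωB97M-V/def2-TZVP//B3LYP-D3(BJ)/def2-SVP in the gas phase came out 22.0 kcal/mol too low.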